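On the nitrone `CC(=O)/[CH:6]=[N+:5](/C)[O-:3]`, C6 carries a hydrogen and an acetyl group and is double-bonded to N5. N5 carries a methyl group and the formal positive charge, and O3, bonded to N5, carries the formal negative charge. In the nitrile `COC[C:9]#[N:2]`, C9 is triple-bonded to N2 and carries a methoxymethyl group, whose oxygen stands one carbon away from C9. N2 bears nothing beyond that triple bond. The reaction as drawn is `CC(=O)/[CH:6]=[N+:5](/C)[O-:3].COC[C:9]#[N:2]>>COC[C:9]1=[N:2][C@@H:6](C(C)=O)[N:5](C)[O:3]1`.

The step drawn here, read from left to right, is a 1,3-dipolar cycloaddition of a nitrone to a nitrile.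

Two bonds form: C6-N2 joins the nitrone carbon to the nitrile nitrogen, and O3-C9 joins the nitrone oxygen to the nitrile carbon. C6-N5 drops to a single bond, and the triple bond N2-C9 drops to a double bond. The product `COC[C:9]1=[N:2][C@@H:6](C(C)=O)[N:5](C)[O:3]1` holds a new five-membered ring, and both formal charges are gone. C6 is now a stereocentre, bearing its hydrogen and the acetyl group between N2 and N5. C9 bears the methoxymethyl group and O3 beside its double bond to N2.

Geometries from B3LYP-D3(BJ)/def2-SVP; on them electronic energies in the gas phase, barriers from the separated molecules. This step's barrier reads 17.9 kcal/mol at B3LYP/def2-SVP and 11.2 kcal/mol at B3LYP-D3(BJ)/def2-SVP, a move by -6.7 kcal/mol. The class's own record, 55 steps computed alike: a median move of -6.3 kcal/mol, eight of ten from -7.0 kcal/mol to -5.6 kcal/mol: this step lies inside that span. With the median of the class added, the barrier at B3LYP/def2-SVP met the one at B3LYP-D3(BJ)/def2-SVP within 0.7 kcal/mol in eight of ten or more of the counted steps; the same sum and allowance serve for a next step computed alike. Left as it stands, this step's 17.9 kcal/mol at B3LYP/def2-SVP lies 6.7 kcal/mol from its barrier at B3LYP-D3(BJ)/def2-SVP; with the median added the sum reads 11.6 kcal/mol and misses by 0.4 kcal/mol: within the allowance. This step is itself among the 55 steps counted.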